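The frontier orbitals of the two molecules are the place to begin, and here partner A is `C[C:8](C)=[N+:9]=[N-:3]`, which bears N3, C8 and N9, and partner B is `C/[N:2]=[CH:1]/CC(F)(F)F`, which bears C1 and N2. For partner A the calculation places the HOMO of partner A at -5.4 eV at B3LYP-D3(BJ)/def2-SVP and the LUMO of partner A at -1.0 eV at B3LYP-D3(BJ)/def2-SVP. Partner B has the HOMO of partner B at -7.2 eV at B3LYP-D3(BJ)/def2-SVP and the LUMO of partner B at -0.5 eV at B3LYP-D3(BJ)/def2-SVP.

The step as drawn is `C[C:8](C)=[N+:9]=[N-:3].C/[N:2]=[CH:1]/CC(F)(F)F>>C[C:8]1(C)[N:9]=[N:3][N:2](C)[C@H:1]1CC(F)(F)F`. As drawn, from left to right, this step is a 1,3-dipolar cycloaddition of a diazo compound to an imine. Two bonds form, C8-C1 and N3-N2, and the product holds a five-membered ring of two carbons and three nitrogens. C1-N2 drops to a single bond, and C8-N9 drops to a single bond. C8 bears two methyl groups, N2 bears one methyl group, and C1 bears a methylene that carries the trifluoromethyl group.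

Which partner gives electrons to which? On the orbital side, the gap from the HOMO of partner A to the LUMO of partner B at B3LYP-D3(BJ)/def2-SVP, 4.8 eV, is smaller than the gap from the HOMO of partner B to the LUMO of partner A at B3LYP-D3(BJ)/def2-SVP, 6.2 eV. For the electron count at the saddle point, the charges are IAO charges and the bond orders are of Wiberg's kind, in the IAO basis, at B3LYP-D3(BJ)/def2-SVP. In the computed structure, partner A has given up 0.18 e of charge at the transition state, and partner B has taken up 0.18 e of charge at the transition state.

How long are the two forming bonds at that point, and how far has each come? The optimised structure has lengths of 2.13 Å for C8-C1 and 2.17 Å for N3-N2 at the transition state. In terms of progress, C8-C1 stands at 44% of its change in bond order, and N3-N2 stands at 28% of its change in bond order. What remains of the two drawn double bonds? The same structure has C8-N9 with a bond order of 1.16 and C1-N2 with a bond order of 1.51. Where does this place the saddle point between the two ends? On average the two forming bonds stand at 36% of their change in bond order, and the saddle point is early. As for the course of the path, the path runs in one stage.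

How high is the climb? For the energies, unless something else is named, barriers are counted from the separated molecules and given in electronic energy with zero-point energy, in the gas phase, at ωB97M-V/def2-TZVP//B3LYP-D3(BJ)/def2-SVP. The calculation gives a barrier that comes to 18.0 kcal/mol in electronic energy with zero-point energy above the separated molecules at ωB97M-V/def2-TZVP//B3LYP-D3(BJ)/def2-SVP in the gas phase. What does it cost to bend each partner into shape? Here the electronic distortion energy of partner B at B3LYP-D3(BJ)/def2-SVP in the gas phase, 12.6 kcal/mol, is smaller than that of partner A, 22.0 kcal/mol. Set against the attraction between the bent partners, the 22.0 kcal/mol of electronic energy to distort partner A, the 12.6 kcal/mol of electronic energy to distort partner B and the electronic interaction energy of -20.8 kcal/mol between them add up to the barrier of 13.8 kcal/mol in electronic energy above the separated molecules at B3LYP-D3(BJ)/def2-SVP in the gas phase. Where does the step end? The path closes with a -27.6 kcal/mol reaction energy in electronic energy with zero-point energy between the separate, relaxed molecules of the two sides at ωB97M-V/def2-TZVP//B3LYP-D3(BJ)/def2-SVP in the gas phase.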